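A: The first thought on seeing `CC(C)=[C:8]1[O:2][C:1](=O)[C@@H:7]1c1ncco1>>CC(C)=[C:8]=[CH:7]c1ncco1.O=[C:1]=[O:2]` is of a lactone ring coming apart into two molecules. The step drawn here, read from left to right, is a loss of carbon dioxide from a 4-alkylidene beta-lactone to an allene.

B: What does the reactant look like, atom by atom?

A: Its ring has four atoms. C1 carries the carbonyl oxygen and is joined to O2. O2 is joined to C8, and C8 bears the exocyclic double bond to the carbon with the two methyl groups. C7 links C8 and C1, and it carries one hydrogen and the oxazolyl group.

B: Which bonds have to change?

A: C7-C1 breaks and O2-C8 breaks. C7-C8 rises to a double bond, and C1-O2 rises to a double bond. That leaves `CC(C)=C=Cc1ncco1` and `O=C=O` as the two products.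

B: Before any calculation, what did somebody reading only these structures make of it?

A: The forecaster reasoned that the double bond on C8 would turn into the central unit of the allene. The forecaster argued that the ring already had an unsaturated carbon at C8 and that the allene would form directly. The forecaster expected this alkylidene lactone to lose carbon dioxide more easily than a saturated analogue. It guessed its barrier from that ease.

B: And the shape of the saddle point?

A: The forecaster expected both breaking bonds to stretch well beyond their reactant lengths. It assumed they would stop short of full separation. It guessed a length for each of the two bonds. The forecaster concluded that the transition state would be central.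

B: Take the bonds one at a time. What happens to C7-C1?

A: The calculation starts it at a C7-C1 distance of 1.56 Å at the reactant end of the path and carries it to a C7-C1 distance of 1.89 Å at the transition state. The forecast of 2.15 Å for C7-C1 is 0.26 Å longer than the calculated value.

B: And O2-C8, the bond to the ring oxygen?

A: Here the path opens with an O2-C8 distance of 1.42 Å at the reactant end of the path and arrives at an O2-C8 distance of 2.06 Å at the transition state. The forecast of 1.90 Å for O2-C8 is 0.16 Å shorter than the calculated value.

B: Now the energy. How high is the climb?

A: Barriers are counted from the reactant at its lowest located minimum; unless something else is named they are given in electronic energy, in the gas phase, at ωB97M-V/def2-TZVP//B3LYP-D3(BJ)/def2-SVP. The step as a whole comes with a reaction energy in electronic energy between the separate, relaxed molecules of the two sides at ωB97M-V/def2-TZVP//B3LYP-D3(BJ)/def2-SVP in the gas phase that comes to -2.1 kcal/mol.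

B: Does the medium matter?

A: Going from the gas phase to a conductor-like polarizable continuum model of acetonitrile at B3LYP-D3(BJ)/def2-SVP, in electronic energy, lowers the barrier, counted from the reactant at its lowest located minimum, by 1.7 kcal/mol. Going from the gas phase to a conductor-like polarizable continuum model of toluene at B3LYP-D3(BJ)/def2-SVP, in electronic energy, moves the barrier, counted from the reactant at its lowest located minimum, by 0.9 kcal/mol, which counts as about the same.

B: And the barrier itself, level by level?

A: The barrier in electronic energy above the reactant at its lowest located minimum in the gas phase, always with the saddle point and the minima on both sides as optimised at B3LYP-D3(BJ)/def2-SVP, comes to 43.3 kcal/mol at B3LYP-D3(BJ)/def2-SVP, 47.0 kcal/mol at M06-2X/6-311+G(d,p), 48.6 kcal/mol at PBE0-D3(BJ)/def2-SVP, 45.5 kcal/mol at PBE0-D3(BJ)/def2-TZVP and 46.8 kcal/mol at ωB97M-V/def2-TZVP. The blind forecast of 33.0 kcal/mol for the barrier in electronic energy above the reactant at its lowest located minimum at ωB97M-V/def2-TZVP//B3LYP-D3(BJ)/def2-SVP in the gas phase lies 13.8 kcal/mol under the calculated value.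

B: Does anything stop along the way from reactant to products?

A: The path runs in one stage.

B: How far have the bonds come at the top of the climb?

A: The bond orders are of Wiberg's kind, in the IAO basis and the charges are IAO charges, at B3LYP-D3(BJ)/def2-SVP. The breaking bonds show a bond order of 0.45 for C7-C1 at the transition state and a bond order of 0.25 for O2-C8. The other two bonds show a bond order of 1.25 for C7-C8 and a bond order of 1.48 for C1-O2.

B: And the charges on the atoms of the carbon dioxide unit?

A: The ring oxygen carries -0.33 e on O2 at the reactant end of the path and -0.47 e on O2 at the transition state. The carbonyl carbon carries 0.54 e on C1 at the reactant end of the path and 0.61 e on C1 at the transition state.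

B: So where along the path does the saddle point stand?

A: C7-C1 stands at 50% of its change in bond order, and O2-C8 stands at 74% of its change in bond order. On average the two breaking bonds stand at 62% of their change in bond order. The blind forecast that the transition state would be central does not hold: this is a late transition state.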